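In the reactant `[CH2:8]=[CH:4][CH2:6][C@@H:2](F)[C:7](=[CH2:1])[Si](C)(C)C`, a trimethylsilyl group sits on C7, which also carries the methylene end C1 through a double bond, and a fluorine sits on the neighbouring C2. C2 is joined to C6, and a short allyl arm runs from C6 through C4 to the methylene end C8. The step as drawn, with labels on the reacting atoms, is `C[Si](C)(C)[C:7]([C@H:2](F)[CH2:6][CH:4]=[CH2:8])=[CH2:1]>>C[Si](C)(C)/[C:7](=[CH:2]/F)[CH2:1][CH2:8][CH:4]=[CH2:6]`.

As drawn, from left to right, this step is a Cope rearrangement.

The new bond C8-C1 forms and C2-C6 breaks. C4-C6 and C2-C7 each rise to a double bond, while C8-C4 and C7-C1 each drop to a single bond. The fluorine thereby ends on a doubly bonded carbon. In the computed transition state the reacting atoms form a ring of six atoms, in a chair.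

The forecaster reasoned that the silyl group on C7 would stabilise the delocalised character of the transition state and trim the barrier a little. It reasoned that the fluorine on C2 should weaken the breaking C2-C6 bond and stabilise the developing allylic character. The forecaster expected a barrier somewhat below that of the unsubstituted parent. It reasoned that a gain in alkene substitution should favour the product. The forecaster judged that the move of the fluorine to a vinylic position conjugated with the silyl-bearing carbon would make the step clearly downhill.

What follows is electronic energy at ωB97M-V/def2-TZVP on geometries from B3LYP-D3(BJ)/def2-SVP in the gas phase, with each barrier counted from the reactant at its lowest located minimum, wherever nothing else is named. The calculation places the saddle point at a 37.5 kcal/mol barrier at ωB97M-V/def2-TZVP//B3LYP-D3(BJ)/def2-SVP in the gas phase, in electronic energy, above the reactant at its lowest located minimum. The blind forecast of 30.0 kcal/mol for the barrier in electronic energy above the reactant at its lowest located minimum at ωB97M-V/def2-TZVP//B3LYP-D3(BJ)/def2-SVP in the gas phase turned out 7.5 kcal/mol too low.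

The same saddle point carries other numbers. Next comes a 36.8 kcal/mol barrier at ωB97M-V/def2-TZVP//B3LYP-D3(BJ)/def2-SVP in the gas phase, in electronic energy with zero-point energy, above the reactant at its lowest located minimum. Thermal terms then give a 36.2 kcal/mol barrier at ωB97M-V/def2-TZVP//B3LYP-D3(BJ)/def2-SVP in the gas phase, in enthalpy, above the reactant at its lowest located minimum. The step to the next kind of energy brings a 37.6 kcal/mol barrier at ωB97M-V/def2-TZVP//B3LYP-D3(BJ)/def2-SVP in the gas phase, in free energy (harmonic, 1 atm), above the reactant at its lowest located minimum.

The treatment of low modes after Grimme gives each vibration an entropy between that of a harmonic oscillator and that of a free rotor, closer to the rotor the softer the vibration, while zero-point energy and enthalpy stay harmonic. Under it the saddle point stands at a 37.3 kcal/mol barrier at ωB97M-V/def2-TZVP//B3LYP-D3(BJ)/def2-SVP in the gas phase, in free energy (low modes after Grimme, 1 atm), above the reactant at its lowest located minimum.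

There remains the standard state. The harmonic treatment comes to a 37.6 kcal/mol barrier at ωB97M-V/def2-TZVP//B3LYP-D3(BJ)/def2-SVP in the gas phase, in free energy (harmonic, 1 M), above the reactant at its lowest located minimum. The treatment after Grimme comes to a 37.3 kcal/mol barrier at ωB97M-V/def2-TZVP//B3LYP-D3(BJ)/def2-SVP in the gas phase, in free energy (low modes after Grimme, 1 M), above the reactant at its lowest located minimum.

The step ends with a -0.8 kcal/mol reaction energy at ωB97M-V/def2-TZVP//B3LYP-D3(BJ)/def2-SVP in the gas phase, in electronic energy, between the minima at the two ends of the path. Beside it stands a -1.5 kcal/mol reaction energy at B3LYP-D3(BJ)/def2-SVP in the gas phase, in electronic energy, between the minima at the two ends of the path. Beside both stands a -0.5 kcal/mol reaction energy at ωB97M-V/def2-TZVP//B3LYP-D3(BJ)/def2-SVP in the gas phase, in electronic energy, between the reactant and the product, each at its lowest located minimum. The blind forecast of -7.0 kcal/mol for the reaction energy in electronic energy between the reactant and the product, each at its lowest located minimum at ωB97M-V/def2-TZVP//B3LYP-D3(BJ)/def2-SVP in the gas phase turned out 6.5 kcal/mol too low.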